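Start with what sits on the reacting atoms in `Fc1ccccc1[C:3]#[N+:7][S-:5].CCO[C:2]#[CH:9]>>CCO[c:2]1[s:5][n:7][c:3](-c2ccccc2F)[cH:9]1`. C3 carries a phenyl ring with a fluorine beside the point of attachment, and C3 is triply bonded to N7, which bears a positive formal charge. N7 is joined to S5, which bears a negative formal charge. On the alkyne, C2 carries the ethoxy group through its oxygen, and C9 carries a hydrogen. Two new bonds form, C3-C9 and S5-C2. The product is a five-membered ring of sulfur, nitrogen and three carbons.

As drawn, from left to right, this step is a 1,3-dipolar cycloaddition of a nitrile sulfide to an alkyne.

The forecaster reasoned that a nitrile sulfide should be a soft and reactive partner. It thought that a polar match with the alkyne would help, but that bending two linear partners would cost energy. The forecaster judged that this alkyne would lack the activation of an electron-poor partner. It concluded that the polar match would set the barrier a little lower than those costs alone. The forecaster expected a strongly negative reaction energy. It reasoned that the charge separation of the nitrile sulfide would be quenched and that two pi bonds would give way to two sigma bonds.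

Now for the climb itself. Energies are given in electronic energy at ωB97M-V/def2-TZVP//B3LYP-D3(BJ)/def2-SVP in the gas phase, unless something else is named, and a barrier is counted from the separated molecules. The calculation gives a barrier in electronic energy above the separated molecules at ωB97M-V/def2-TZVP//B3LYP-D3(BJ)/def2-SVP in the gas phase that comes to 11.2 kcal/mol. The blind forecast of 13.0 kcal/mol for the barrier in electronic energy above the separated molecules at ωB97M-V/def2-TZVP//B3LYP-D3(BJ)/def2-SVP in the gas phase was 1.8 kcal/mol too high, which counts as a hit.

That figure is bare electronic energy, and other kinds of energy can be quoted for the same saddle point. Zero-point energy comes next, with a barrier in electronic energy with zero-point energy above the separated molecules at ωB97M-V/def2-TZVP//B3LYP-D3(BJ)/def2-SVP in the gas phase that comes to 11.4 kcal/mol. Enthalpy brings a barrier in enthalpy above the separated molecules at ωB97M-V/def2-TZVP//B3LYP-D3(BJ)/def2-SVP in the gas phase that comes to 11.3 kcal/mol. Free energy with every mode harmonic yields a barrier in free energy (harmonic, 1 atm) above the separated molecules at ωB97M-V/def2-TZVP//B3LYP-D3(BJ)/def2-SVP in the gas phase that comes to 23.0 kcal/mol. Changing the standard state yields a barrier in free energy (harmonic, 1 M) above the separated molecules at ωB97M-V/def2-TZVP//B3LYP-D3(BJ)/def2-SVP in the gas phase that comes to 21.1 kcal/mol.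

The treatment of low modes after Grimme gives each vibration an entropy between that of a harmonic oscillator and that of a free rotor, closer to the rotor the softer the vibration, while zero-point energy and enthalpy stay harmonic. With that treatment, the computed result is a barrier in free energy (low modes after Grimme, 1 atm) above the separated molecules at ωB97M-V/def2-TZVP//B3LYP-D3(BJ)/def2-SVP in the gas phase that comes to 24.4 kcal/mol. Changing the standard state once again gives a barrier in free energy (low modes after Grimme, 1 M) above the separated molecules at ωB97M-V/def2-TZVP//B3LYP-D3(BJ)/def2-SVP in the gas phase that comes to 22.5 kcal/mol.

The climb can also be counted from a second starting point. That start gives a barrier in electronic energy above the complex of the two partners at ωB97M-V/def2-TZVP//B3LYP-D3(BJ)/def2-SVP in the gas phase that comes to 18.4 kcal/mol. With low modes after Grimme, the same start gives a barrier in free energy (low modes after Grimme, 1 atm) above the complex of the two partners at ωB97M-V/def2-TZVP//B3LYP-D3(BJ)/def2-SVP in the gas phase that comes to 19.2 kcal/mol. Counted from the complex of the two partners the barrier in electronic energy at B3LYP-D3(BJ)/def2-SVP in the gas phase is 8.8 kcal/mol higher than counted from the separated molecules. Keep basis-set superposition in mind: with a double-zeta basis, partners that sit close use each other's basis functions, so the complex and the saddle point both come out a few kcal/mol too low relative to the separated molecules.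

Now for where the step leads. The path shows a reaction energy of -74.1 kcal/mol in electronic energy between the minima at the two ends of the path at B3LYP-D3(BJ)/def2-SVP in the gas phase. The step has a reaction energy of -83.4 kcal/mol in electronic energy between the minima at the two ends of the path at ωB97M-V/def2-TZVP//B3LYP-D3(BJ)/def2-SVP in the gas phase. It also has a reaction energy of -93.6 kcal/mol in electronic energy between the separate, relaxed molecules of the two sides at ωB97M-V/def2-TZVP//B3LYP-D3(BJ)/def2-SVP in the gas phase. The blind forecast of -78.0 kcal/mol for the reaction energy in electronic energy between the separate, relaxed molecules of the two sides at ωB97M-V/def2-TZVP//B3LYP-D3(BJ)/def2-SVP in the gas phase was 15.6 kcal/mol too high.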